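Student: How high is the barrier for the step `CCOC(=O)c1c(c2c([nH]n[c:1]2[O-:2])c(F)c1F)F.c1(ccc(cc1)[CH2:9][Br:7])F>>[c:1]1(c2c([nH]n1)c(c(c(C(=O)OCC)c2F)F)F)[O:2][CH2:9]c1ccc(F)cc1.[Br-:7]`, and how long are the two changing bonds at its transition state?

Tutor: The forecaster pictured O2 of the substrate attacking C9 on the side opposite Br7. What happens here is a substitution of halide by an aryloxide. Read the drawing with me. The substrate has a six-membered ring with three fluorines and an ethyl ester group. O2 is bonded to C1 and carries the negative charge. In the fluorobenzyl bromide, C9 is bonded to Br7 and to a ring with one fluorine. Two bonds change as drawn: O2-C9 forms and C9-Br7 breaks, with bromide as the leaving anion.

Now take the forecaster's reasoning about the height of the barrier. The forecaster reasoned that the charge on O2 would spread over the ring nitrogen and the fused ring. It reasoned that the three ring fluorines and the ester group would draw that charge further away. O2 would then be a weak nucleophile, and that should raise the barrier. The forecaster expected help from the other partner: the ring on C9 should conjugate with the p-type orbital at C9 and lower the barrier. The forecaster judged that these two effects should give one estimate for the barrier. For the lengths, the forecaster thought that a delocalized nucleophile and a weakly exothermic step should give a fairly central transition state. It guessed a stretched C9-Br7 bond and an O2-C9 bond above its final length.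

Now the calculation, and we will take one item at a time. The energies and coordinates were produced by a neural network potential, OrbMol v2. The zero is the partners' complex, in gas-phase electronic energy, save where noted. For the step as drawn, the calculation finds a barrier of 14.2 kcal/mol. The blind guess of 14.0 kcal/mol for the barrier lies 0.2 kcal/mol under the calculated value. The path was traced from a single starting conformer.

Next, what does the transition state look like? GFN2-xTB supplied both the charges and the Wiberg bond orders. Around O2 the calculation returns a C1-O2 bond order of 1.36 in the transition state and an O2-C9 bond order of 0.26. On the other side of C9 stands a C9-Br7 bond order of 0.49. For the angle at C9, the computed structure shows O2-C9-Br7 at 165° in the transition structure. As for charge, the substrate has given up charge at the saddle point, and the fluorobenzyl bromide has taken up charge at the saddle point.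

You also asked about the two lengths. For the new bond, the computed structures show an O2-C9 length of 1.46 Å at the path's product end and O2-C9 at 2.07 Å in the transition structure. The guess of 2.00 Å for O2-C9 is 0.07 Å shorter than the calculated value. For the bond that breaks, the computed structures have C9-Br7 at 1.98 Å at the path's start and C9-Br7 at 2.49 Å at the saddle point. The forecast of 2.36 Å for C9-Br7 is 0.13 Å shorter than the calculated value. The potential approximates ωB97M-V/def2-TZVPD.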